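A: Start from the drawn structure, `[H]/N=[C:9](/N)[NH:4][N:7]=[CH2:8]`. C9 carries an imine nitrogen, an amino group and N4. N4 bears one hydrogen and is joined to N7, and N7 is double-bonded to the methylene carbon C8.

B: And the product?

A: `[H]/N=[C:9](/N)[N+:7](=[CH2:8])[NH-:4]`. The amidine carbon has changed its nitrogen: C9-N7 forms and N4-C9 breaks. N7 now has three heavy neighbours and a formal positive charge, while N4 stays attached to N7 alone, keeps its hydrogen and takes the formal negative charge.

B: So C9 moves from one nitrogen to its neighbour, and a neutral molecule turns into one with two formal charges side by side. How high is the saddle point for that? And which convention do your energies use?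

A: For all that comes next, the level is B3LYP-D3(BJ)/def2-SVP in the gas phase and the energies are given in electronic energy, unless something else is named; a barrier is counted from the minimum at the reactant end of the path. At the saddle point the calculation finds a barrier of 72.8 kcal/mol in electronic energy above the minimum at the reactant end of the path at B3LYP-D3(BJ)/def2-SVP in the gas phase. For the product end it gives a reaction energy of 28.5 kcal/mol in electronic energy between the minima at the two ends of the path at B3LYP-D3(BJ)/def2-SVP in the gas phase.

B: What is left when the dispersion term is taken away?

A: Single points on the same geometries yield a barrier of 73.2 kcal/mol in electronic energy above the minimum at the reactant end of the path at B3LYP/def2-SVP//B3LYP-D3(BJ)/def2-SVP in the gas phase. Said as a shift, at B3LYP-D3(BJ)/def2-SVP, in electronic energy, the D3(BJ) dispersion term moves the barrier, counted from the minimum at the reactant end of the path, by 0.4 kcal/mol, which counts as about the same.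

B: How does the number change with another level on the same geometries?

A: On those geometries the next level comes out with a barrier of 74.7 kcal/mol in electronic energy above the minimum at the reactant end of the path at M06-2X/def2-TZVP//B3LYP-D3(BJ)/def2-SVP in the gas phase. Against the geometry's own level, going from B3LYP-D3(BJ)/def2-SVP to M06-2X/def2-TZVP//B3LYP-D3(BJ)/def2-SVP, in electronic energy in the gas phase, raises the barrier, counted from the minimum at the reactant end of the path, by 1.9 kcal/mol. The two ends of the path are then separated by a reaction energy of 30.2 kcal/mol in electronic energy between the minima at the two ends of the path at M06-2X/def2-TZVP//B3LYP-D3(BJ)/def2-SVP in the gas phase.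

B: One level remains. What does it say about the saddle point?

A: There the computed value is a barrier of 74.6 kcal/mol in electronic energy above the minimum at the reactant end of the path at ωB97M-V/def2-TZVP//B3LYP-D3(BJ)/def2-SVP in the gas phase. As a shift, going from B3LYP-D3(BJ)/def2-SVP to ωB97M-V/def2-TZVP//B3LYP-D3(BJ)/def2-SVP, in electronic energy in the gas phase, raises the barrier, counted from the minimum at the reactant end of the path, by 1.8 kcal/mol.

B: And the product end there?

A: For that the single points on the same geometries return a reaction energy of 30.6 kcal/mol in electronic energy between the minima at the two ends of the path at ωB97M-V/def2-TZVP//B3LYP-D3(BJ)/def2-SVP in the gas phase.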